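Both reactions run through the same atoms and the same bond changes, as the labelled 3-chlorophenyl member makes plain: `CO[C:1](=[CH2:8])[O:4][CH2:6][C:9]#[C:5]c1cccc(Cl)c1>>CO[C:1]([CH2:8][C:5](c1cccc(Cl)c1)=[C:9]=[CH2:6])=[O:4]`. The cyanomethyl member has the identical labelled core: `CO[C:1](=[CH2:8])[O:4][CH2:6][C:9]#[C:5]CC#N>>CO[C:1]([CH2:8][C:5](CC#N)=[C:9]=[CH2:6])=[O:4]`. In each reactant, C1 carries a methoxy group, a double bond to the terminal methylene carbon C8, and the oxygen O4. O4 is bonded to the methylene carbon C6, and C6 to the alkyne carbon C9, whose triple bond runs to C5. The reacting atoms C8, C1, O4, C6, C9 and C5 form a ring of six atoms at the transition state. In the step, C8-C5 forms and O4-C6 breaks. C1-O4 rises to a double bond, C6-C9 gains double-bond character, C8-C1 drops to a single bond, and C9-C5 drops to a double bond.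

One thing differs: the group on C5, which is 3-chlorophenyl in one member and cyanomethyl in the other. C5 gains a bond in the step, and the group therefore sits directly on a reacting atom. What does this change do to the barrier? What happens to the forming and the breaking bond at the transition state? Where does each step end?

Unless something else is named, barriers are counted from the reactant at its lowest located minimum and given in electronic energy, in the gas phase, at ωB97M-V/def2-TZVP//B3LYP-D3(BJ)/def2-SVP. In the calculation, from the cyanomethyl member to the 3-chlorophenyl member the barrier in electronic energy above the reactant at its lowest located minimum at ωB97M-V/def2-TZVP//B3LYP-D3(BJ)/def2-SVP in the gas phase goes up by 1.2 kcal/mol, from 24.2 kcal/mol to 25.4 kcal/mol.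

The group stands on C5, and the bond to look at next is the forming bond at that atom. C8-C5 at the transition state of the 3-chlorophenyl member, 2.31 Å, is longer than that bond at the transition state of the cyanomethyl member, 2.23 Å. Then comes the breaking bond, at the other end of the ring: in the optimised structures, O4-C6 at the transition state of the 3-chlorophenyl member, 1.76 Å, is longer than that bond at the transition state of the cyanomethyl member, 1.65 Å.

Bond orders are Wiberg bond orders in the IAO basis, at B3LYP-D3(BJ)/def2-SVP. How far have the two bonds come on this scale? The mean share of their change in bond order that the two forming and breaking bonds have made at the transition state of the cyanomethyl member, 31%, and that at the transition state of the 3-chlorophenyl member, 35%, are about the same. Within the cyanomethyl member, C8-C5 and O4-C6 are about equally far along at the transition state of the cyanomethyl member. How evenly do the two bonds change in the pair? Computed for both saddle points, the synchronicity at the transition state of the 3-chlorophenyl member, 0.82, is smaller than that at the transition state of the cyanomethyl member, 0.99. And where on the path do these saddle points stand? Here the transition state is early in both members.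

Each product holds the ester group at C1 and a chain of two cumulated double bonds running from C6 through C9 to C5. For the end of the step, the reaction energy in electronic energy between the reactant and the product, each at its lowest located minimum at ωB97M-V/def2-TZVP//B3LYP-D3(BJ)/def2-SVP in the gas phase for the cyanomethyl member, -44.1 kcal/mol, is lower than that for the 3-chlorophenyl member, -39.9 kcal/mol. The calculation also supplies a second pair of barriers: the barrier in electronic energy above the reactant at its lowest located minimum at B3LYP-D3(BJ)/def2-SVP in the gas phase for the 3-chlorophenyl member, 20.6 kcal/mol, is higher than that for the cyanomethyl member, 19.5 kcal/mol.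

And the O4-C6 distance at the transition state, does it go with the barrier in this pair?

In this pair the lower barrier in electronic energy above the reactant at its lowest located minimum at ωB97M-V/def2-TZVP//B3LYP-D3(BJ)/def2-SVP in the gas phase goes with the shorter O4-C6 distance at the transition state.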